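The bonds at stake in `CC(=O)OCC1(C)C[C:2](=[O+:6][O-:3])C1>>CC(=O)OCC1(C)C[C:2]2(C1)[O:6][O:3]2` are C2-O3 and C2-O6. C2-O3 is the new bond: it forms between the ring carbon C2 and the terminal oxygen O3. C2-O6 drops to a single bond. O6 stays attached to O3 on both sides of the arrow, and that link is drawn single throughout. The reactant carries formal charges, plus on O6 and minus on O3; the product carries none. The carbon skeleton holds a four-membered ring, and C2 is the ring member opposite the quaternary carbon, which bears a methyl group and a methylene linked to the ester group. These substituents stand unchanged on both sides of the arrow, and no atom leaves. The product holds a three-membered ring of one carbon and two oxygens, and that carbon also belongs to the four-membered ring.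

The step drawn here, read from left to right, is a closure of a carbonyl oxide to a dioxirane.

The saddle point of this step and the minima on both sides were optimised at B3LYP-D3(BJ)/def2-SVP in gas phase. The energies at the other levels are single points on those structures. How high is the barrier, and by how much does its value differ from one level to the next? What does the reaction energy come to at each of them?

Unless something else is named, an energy here is an electronic energy at B3LYP-D3(BJ)/def2-SVP in the gas phase and a barrier is counted from the reactant at its lowest located minimum. What each of the other levels does to the barrier comes next. Taking the single points in turn, going from B3LYP-D3(BJ)/def2-SVP to M06-2X/6-311+G(d,p)//B3LYP-D3(BJ)/def2-SVP, in electronic energy in the gas phase, moves the barrier, counted from the reactant at its lowest located minimum, by 0.7 kcal/mol: the two values count as about the same. Next, going from B3LYP-D3(BJ)/def2-SVP to PBE0-D3(BJ)/def2-TZVP//B3LYP-D3(BJ)/def2-SVP, in electronic energy in the gas phase, moves the barrier, counted from the reactant at its lowest located minimum, by 0.3 kcal/mol: the two values count as about the same. Last, going from B3LYP-D3(BJ)/def2-SVP to ωB97M-V/def2-TZVP//B3LYP-D3(BJ)/def2-SVP, in electronic energy in the gas phase, lowers the barrier, counted from the reactant at its lowest located minimum, by 2.3 kcal/mol.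

The barriers themselves stand in the same order of levels, beginning with the level of the geometry. Keeping the structures of the saddle point and of the minima on both sides as B3LYP-D3(BJ)/def2-SVP gave them, the barrier in electronic energy above the reactant at its lowest located minimum in the gas phase is 21.3 kcal/mol at B3LYP-D3(BJ)/def2-SVP, 22.0 kcal/mol at M06-2X/6-311+G(d,p), 21.0 kcal/mol at PBE0-D3(BJ)/def2-TZVP and 19.0 kcal/mol at ωB97M-V/def2-TZVP.

Now the other end of the path, the product. The step as a whole comes with a -19.4 kcal/mol reaction energy at B3LYP-D3(BJ)/def2-SVP in the gas phase, in electronic energy, between the reactant and the product, each at its lowest located minimum. On the same minima, the next single point gives a -24.4 kcal/mol reaction energy at M06-2X/6-311+G(d,p)//B3LYP-D3(BJ)/def2-SVP in the gas phase, in electronic energy, between the reactant and the product, each at its lowest located minimum. The one after it gives a -22.4 kcal/mol reaction energy at PBE0-D3(BJ)/def2-TZVP//B3LYP-D3(BJ)/def2-SVP in the gas phase, in electronic energy, between the reactant and the product, each at its lowest located minimum. The series closes with a -24.0 kcal/mol reaction energy at ωB97M-V/def2-TZVP//B3LYP-D3(BJ)/def2-SVP in the gas phase, in electronic energy, between the reactant and the product, each at its lowest located minimum.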